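`COC(=O)C[C@:1]1(c2ccccc2)[CH2:6][C:3](=O)[O:8]1`

C1 carries a phenyl group and a methylene that leads on to the ester group. Beside it stands C6, a methylene with only hydrogens on it. C3 bears the carbonyl oxygen and is bonded to both C6 and the ring oxygen O8. The reactant `COC(=O)C[C@]1(c2ccccc2)CC(=O)O1` holds a four-membered ring.

The step as drawn is `COC(=O)C[C@:1]1(c2ccccc2)[CH2:6][C:3](=O)[O:8]1>>COC(=O)C[C:1](c1ccccc1)=[CH2:6].O=[C:3]=[O:8]`. As drawn, from left to right, this step is a loss of carbon dioxide from a beta-lactone ([2+2] cycloreversion to an alkene). C6-C3 and C1-O8 break, C6-C1 rises to a double bond and O8-C3 gains double-bond character.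

How high should the barrier be, and how much energy should the step release? The forecaster reasoned that C1 would take on positive charge as the C1-O8 bond lengthened. It reasoned that the phenyl group on C1 would stabilise that charge. The forecaster judged the ester group to have only a small effect. It expected the barrier to fall somewhat below that of simple beta-lactones. The forecaster expected a clearly exothermic step. It reasoned that opening the ring and forming carbon dioxide and a conjugated alkene would release energy.

How high is the saddle point? What follows is electronic energy at ωB97M-V/def2-TZVP on geometries from B3LYP-D3(BJ)/def2-SVP in the gas phase wherever nothing else is named, with each barrier counted from the reactant at its lowest located minimum. The calculation gives a barrier of 39.9 kcal/mol in electronic energy above the reactant at its lowest located minimum at ωB97M-V/def2-TZVP//B3LYP-D3(BJ)/def2-SVP in the gas phase. The blind forecast of 34.0 kcal/mol for the barrier in electronic energy above the reactant at its lowest located minimum at ωB97M-V/def2-TZVP//B3LYP-D3(BJ)/def2-SVP in the gas phase came out 5.9 kcal/mol too low.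

What becomes of that barrier in other kinds of energy? Zero-point energy is the vibrational energy that a molecule keeps even at absolute zero. With this term included, the climb is a barrier of 38.2 kcal/mol in electronic energy with zero-point energy above the reactant at its lowest located minimum at ωB97M-V/def2-TZVP//B3LYP-D3(BJ)/def2-SVP in the gas phase. Enthalpy gives a barrier of 38.3 kcal/mol in enthalpy above the reactant at its lowest located minimum at ωB97M-V/def2-TZVP//B3LYP-D3(BJ)/def2-SVP in the gas phase. Free energy gives a barrier of 38.7 kcal/mol in free energy (harmonic, 1 atm) above the reactant at its lowest located minimum at ωB97M-V/def2-TZVP//B3LYP-D3(BJ)/def2-SVP in the gas phase. Treating the low modes after Grimme brings a barrier of 38.4 kcal/mol in free energy (low modes after Grimme, 1 atm) above the reactant at its lowest located minimum at ωB97M-V/def2-TZVP//B3LYP-D3(BJ)/def2-SVP in the gas phase. The standard state comes next. The harmonic treatment gives a barrier of 38.7 kcal/mol in free energy (harmonic, 1 M) above the reactant at its lowest located minimum at ωB97M-V/def2-TZVP//B3LYP-D3(BJ)/def2-SVP in the gas phase, and the low-mode treatment gives a barrier of 38.4 kcal/mol in free energy (low modes after Grimme, 1 M) above the reactant at its lowest located minimum at ωB97M-V/def2-TZVP//B3LYP-D3(BJ)/def2-SVP in the gas phase.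

What do other levels give on the same geometries? With the saddle point and the minima on both sides kept as optimised at B3LYP-D3(BJ)/def2-SVP, the barrier in electronic energy above the reactant at its lowest located minimum in the gas phase comes to 30.8 kcal/mol at B3LYP-D3(BJ)/def2-SVP, 36.7 kcal/mol at PBE0-D3(BJ)/def2-SVP, 35.2 kcal/mol at PBE0-D3(BJ)/def2-TZVP, 38.7 kcal/mol at ωB97X-D/def2-TZVP and 39.9 kcal/mol at ωB97M-V/def2-TZVP. Taken one at a time, going from B3LYP-D3(BJ)/def2-SVP to PBE0-D3(BJ)/def2-SVP//B3LYP-D3(BJ)/def2-SVP, in electronic energy in the gas phase, raises the barrier, counted from the reactant at its lowest located minimum, by 5.9 kcal/mol. In the same way, going from B3LYP-D3(BJ)/def2-SVP to PBE0-D3(BJ)/def2-TZVP//B3LYP-D3(BJ)/def2-SVP, in electronic energy in the gas phase, raises the barrier, counted from the reactant at its lowest located minimum, by 4.4 kcal/mol. Lastly, going from B3LYP-D3(BJ)/def2-SVP to ωB97X-D/def2-TZVP//B3LYP-D3(BJ)/def2-SVP, in electronic energy in the gas phase, raises the barrier, counted from the reactant at its lowest located minimum, by 7.8 kcal/mol.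

What does a continuum solvent do to the climb? Going from the gas phase to a conductor-like polarizable continuum model of toluene at B3LYP-D3(BJ)/def2-SVP, in electronic energy, lowers the barrier, counted from the reactant at its lowest located minimum, by 3.1 kcal/mol. Beside it, going from the gas phase to the SMD (solvation model based on density) continuum model of toluene at B3LYP-D3(BJ)/def2-SVP, in electronic energy, lowers the barrier, counted from the reactant at its lowest located minimum, by 2.2 kcal/mol. In turn, going from the gas phase to a conductor-like polarizable continuum model of acetonitrile at B3LYP-D3(BJ)/def2-SVP, in electronic energy, lowers the barrier, counted from the reactant at its lowest located minimum, by 6.3 kcal/mol. Finally, going from the gas phase to the SMD (solvation model based on density) continuum model of acetonitrile at B3LYP-D3(BJ)/def2-SVP, in electronic energy, lowers the barrier, counted from the reactant at its lowest located minimum, by 5.3 kcal/mol.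

Where does the step lead? The path has a reaction energy of -12.9 kcal/mol in electronic energy between the minima at the two ends of the path at ωB97M-V/def2-TZVP//B3LYP-D3(BJ)/def2-SVP in the gas phase. It also has a reaction energy of -16.4 kcal/mol in electronic energy between the minima at the two ends of the path at B3LYP-D3(BJ)/def2-SVP in the gas phase. The step comes with a reaction energy of -5.7 kcal/mol in electronic energy between the separate, relaxed molecules of the two sides at ωB97M-V/def2-TZVP//B3LYP-D3(BJ)/def2-SVP in the gas phase. The blind forecast of -17.0 kcal/mol for the reaction energy in electronic energy between the separate, relaxed molecules of the two sides at ωB97M-V/def2-TZVP//B3LYP-D3(BJ)/def2-SVP in the gas phase came out 11.3 kcal/mol too low.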